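`CC(=O)[N-:3]/[N+:1](C)=[N:8]/C.CO[C:6](C)=[CH2:2]>>CO[C@@:6]1(C)[N:3](C(C)=O)[N:1](C)[N:8](C)[CH2:2]1`

`CC(=O)[N-:3]/[N+:1](C)=[N:8]/C.C[C:6](CC#N)=[CH2:2]>>CC(=O)[N:3]1[N:1](C)[N:8](C)[CH2:2][C@:6]1(C)CC#N`

The two reactions drawn here belong to one class: read from left to right, each is a 1,3-dipolar cycloaddition of an azimine to an alkene.

Same in both: the azimine, a chain of three nitrogens. N3 carries an acetyl group and the formal negative charge, N1 in the middle carries a methyl group and the formal positive charge, and N8 carries a methyl group and is drawn double-bonded to N1. Same too: the alkene's unsubstituted methylene end, C2, double-bonded to C6, and a methyl group on C6. Two bonds form, N8-C2 and N3-C6, and these join the ends of the nitrogen chain to the two alkene carbons. No bond breaks as drawn: N8-N1 drops to a single bond and C2-C6 drops to a single bond. The one change is the other group on C6. The methoxy member has a methoxy group there, attached through its oxygen. The cyanomethyl member has a cyanomethyl group there, attached through its methylene carbon, which bears the cyano group. In both, the varied group sits directly on C6, an atom that gains a bond. Each product is a neutral saturated ring of five atoms, N3, N1, N8, C2 and C6, with the acetyl group on N3, methyl groups on N1 and N8, and C6 a stereocentre holding its methyl group and the varied group.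

The barriers are given at B3LYP-D3(BJ)/def2-SVP, in the gas phase, all of them; both kinds of energy are computed on one set of geometries, optimised at B3LYP-D3(BJ)/def2-SVP, with the harmonic frequencies from there; a gap is called only where it is larger than 1.0 kcal/mol; the zero of both barriers is the separated molecules; zero-point-corrected means that the zero-point energy of the harmonic vibrations is added to the electronic energy.

The methoxy member comes to a barrier of 5.9 kcal/mol in electronic energy, the cyanomethyl member to one of 4.0 kcal/mol: the cyanomethyl member has the lower barrier, by 1.9 kcal/mol.

In the zero-point-corrected energy the barrier is 7.6 kcal/mol for the methoxy member and 5.5 kcal/mol for the cyanomethyl member, a gap of 2.1 kcal/mol with the cyanomethyl member as the lower.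

Between electronic energy and the zero-point-corrected energy the two barriers move by +1.7 kcal/mol (the methoxy member) and +1.5 kcal/mol (the cyanomethyl member); taken as the cyanomethyl member's barrier less the methoxy member's, the gap is -1.9 kcal/mol in electronic energy and -2.1 kcal/mol in the zero-point-corrected energy, a move of 0.2 kcal/mol.

Among 189 counted pairs that 162 reactions of the class form, the same change of the kind of energy moves a barrier by 1.7 kcal/mol in the median and a pair's gap by 0.2 kcal/mol, sizes without sign; eight of ten gaps move by 0.4 kcal/mol or less; counted over the 117 pairs whose gap is called in electronic energy: the same order in the zero-point-corrected energy in 112, the other order in none, too close to call in 5; this pair is among those counted.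

With a further pair of the class in view, the gap in electronic energy carries over to the zero-point-corrected energy as it is, within 0.4 kcal/mol in eight cases of ten; a barrier by itself moves by 1.7 kcal/mol in the median, at least twice as far as a gap (0.2 kcal/mol); these numbers leave aside how near the harmonic treatment comes to the truth.

This pair's gap moves by 0.2 kcal/mol, within the allowance of 0.4 kcal/mol; the order of the two holds, with the cyanomethyl member the lower in electronic energy as in the zero-point-corrected energy.

How often such an estimate holds was counted on some computed cases of the class; for further cases it may hold less often.

On the same geometries the more reliable ωB97M-V/def2-TZVP gives electronic barriers of 14.4 kcal/mol for the methoxy member and 11.4 kcal/mol for the cyanomethyl member.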